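`[nH]1c2ncnc(c2nc1)N1CCC2(CC[CH:2]CN2)CC1.N#C[CH:7]=[CH2:5]`

What happens when the ring radical at C2 of this substrate meets acrylonitrile, and what is the barrier?

Begin with two bonds, C2-C5 and C5-C7, in the reaction as drawn: `[nH]1c2ncnc(c2nc1)N1CCC2(CC[CH:2]CN2)CC1.N#C[CH:7]=[CH2:5]>>C1CC2(NC[C@@H:2]1[CH2:5][CH:7]C#N)CCN(CC2)c1ncnc2c1nc[nH]2`. In the reactants C2 and C5 are unbonded, and in the product C2-C5 is a new bond. C5-C7 becomes a single bond. No bond breaks in this drawing. What happens here is an attack of a carbon radical on an alkene that bears an acceptor group.

Now the groups. The substrate has two six-membered rings joined at one spiro carbon, and the nitrogen of one ring carries the fused bicyclic heterocycle. C2 lies in the other ring, carries one hydrogen and has a methylene group on each side; one of these joins the ring nitrogen that bears a hydrogen. On the acrylonitrile, C5 is the methylene end of the alkene and C7 bears the cyano group. In the product, C7 carries the cyano group, one hydrogen and the unpaired electron, and C5 is a methylene group between C2 and C7.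

How long is C2-C5 in the transition structure, and how far has C5-C7 changed there? The computed structure shows C2-C5 at 2.33 Å at the saddle and C5-C7 measuring 1.35 Å at the transition state. Beside these stand C5-C7 measuring 1.33 Å in the path's first minimum and C5-C7 measuring 1.49 Å in the path's last minimum. For the new bond, the comparison is C2-C5 measuring 1.55 Å at the product end.

How large is the barrier? For the energies, counting starts at the complex of both partners, with gas-phase free energy (Grimme's treatment of low modes, 298 K, 1 atm). The origin of the geometries and energies is OrbMol v2, a neural network potential. The calculation puts the addition at a barrier of 5.3 kcal/mol. And where does the step finish? It comes with a reaction energy of -24.0 kcal/mol, between the two end minima. The start is one located arrangement of the partners, in one conformer, which need not be the lowest. The potential was built to copy ωB97M-V in def2-TZVPD.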